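The reactant `O=C[C@H:3](O)[C:5]#[N:4]` has one central carbon, C3, which bears four things: a hydrogen, a hydroxyl group, a formyl group and a cyano group. In the cyano group C5 is the atom bonded to C3, and N4 sits at the outer side of the triple bond. The same molecule, written with the labels of the other channel, is `O[C@H:3]([C:5]#[N:4])[CH:8]=[O:1]`: the formyl carbon is C8, its hydrogen is H8 and its oxygen is O1.

Two channels are told for this reactant. Channel 2 is `O=C[C@H:3](O)[C:5]#[N:4]>>O=C[C@H:3](O)[N+:4]#[C-:5]`. Here C3-C5 breaks and C3-N4 forms, and the product is the isocyanide `[C-:5]#[N+:4][C@@H:3](O)C=O`, with hydroxyl and formyl groups on C3 as in the reactant. Channel 1 is `O[C@H:3]([C:5]#[N:4])[CH:8]=[O:1]>>[O+:1]#[C-:8].O[CH:3]=[C:5]=[NH:4]`. Here C8-H8 breaks, C3-C8 breaks and N4-H8 forms. The product side holds carbon monoxide, `[C-:8]#[O+:1]`, and `[NH:4]=[C:5]=[CH:3]O`, in which C3 keeps its hydroxyl group and N4 carries the former H8. Five of the six named atoms of channel 1 form a ring at the transition state.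

From the structures alone, the forecaster reasoned that the hydrogen of channel 1 would have to reach a nitrogen kept distant by the linear cyano group. It reasoned that a small ring containing that linear unit would be awkward, and that an ordinary carbon-carbon single bond would have to be given up as well. For channel 2 the forecaster pictured a triangular arrangement in which C3 bridges the cyano group. It thought that the lone pairs of the hydroxyl group would stabilise positive charge on the bridging carbon. The forecaster expected that channel 2 would have the lower barrier.

For the energies, the level is ωB97X-D3/def2-TZVP in the gas phase and the energies are given in electronic energy, unless something else is named; a barrier is counted from the reactant as the data set optimised it. The energies at ωB97X-D3/def2-TZVP are those of the data set of Grambow, Pattanaik and Green; the set checked for each saddle point that the motion of the imaginary mode fits the bonds that change and reports no path followed down from any of them; bond orders, charges and any energy named at B3LYP-D3(BJ)/def2-SVP are ours, on the data set's geometries. On the two barriers: the blind forecast that channel 2 would have the lower barrier holds: the barrier in electronic energy at ωB97X-D3/def2-TZVP in the gas phase (above the reactant as the data set optimised it) on channel 1, 56.8 kcal/mol, is higher than that on channel 2, 51.3 kcal/mol. As to the size of the gap, the blind forecast of 8.0 kcal/mol for the gap by which channel 2 would lie below the other, both barriers taken in electronic energy at ωB97X-D3/def2-TZVP in the gas phase (above the reactant as the data set optimised it), came out 2.5 kcal/mol too large. The calculation finds that the barrier in electronic energy at ωB97X-D3/def2-TZVP in the gas phase (above the reactant as the data set optimised it) of channel 2 lies 5.5 kcal/mol below that of channel 1. No winner is named among these channels: the data set holds further channels from this reactant that are not told here.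

What do the two saddle points look like? Throughout, by bond order is meant the Wiberg bond order in the IAO basis, by charge the IAO charge, at B3LYP-D3(BJ)/def2-SVP on the data set's geometries. In channel 2, C3-N4 has made 32% of its change in bond order at the transition state of channel 2, and C3-C5 has made 59% of its change in bond order. The three atoms of the triangle carry 0.17 e on C3, -0.11 e on C5 and -0.21 e on N4. In channel 1 the hydrogen comes next: C8-H8 has made 50% of its change in bond order at the transition state of channel 1, and N4-H8 has made 47% of its change in bond order. C8-H8 and N4-H8 are about equally far along at the transition state of channel 1. For the bond to the departing carbon, C3-C8 has made 61% of its change in bond order at the transition state of channel 1. The charges there are -0.01 e on C3, 0.19 e on C8 and 0.18 e on H8, with -0.30 e on N4. On position, the transition state is central in both channels. For the two product sides, the reaction energy in electronic energy at ωB97X-D3/def2-TZVP in the gas phase (between the two sides as the data set optimised them) on channel 1, 26.8 kcal/mol, is higher than that on channel 2, 17.3 kcal/mol.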